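Which bonds have to be made and broken, label by label, in `CC(=O)[C@H:6]1[CH:4]=[CH:9][CH2:1][S@@:7](=O)[O:2]1>>CC(=O)/[CH:6]=[CH:4]\[CH:9]=[CH2:1].O=[S:7]=[O:2]`? As drawn, from left to right, this step is a retro-hetero-Diels-Alder loss of sulfur dioxide from a sultine to a diene. Two bonds break, C1-S7 and C6-O2, and no new bond joins atoms that stood apart on the left. What do you see on that left side? One molecule, the sultine, with a six-membered ring running C6, C4, C9, C1, S7, O2 and back to C6. In that ring C4 and C9 share the double bond, and C1 is a methylene group lying between C9 and S7. S7 bears a doubly bonded oxygen outside the ring, and O2 links S7 to C6. C6 carries one hydrogen and the acetyl group, and both C6 and S7 are drawn as stereocentres. And on the right? You have two molecules. One is the open-chain diene, with the acetyl group on C6 and C1 as a methylene end; the acetyl group and C9 are drawn on the same side of C4-C6. The other is sulfur dioxide, with S7 bonded to O2 and to its second oxygen. Which bonds change order? C4-C6 rises to a double bond, C1-C9 rises to a double bond, C9-C4 drops to a single bond, and O2-S7 rises to a double bond. By reaction energy is meant the difference between the separate, relaxed molecules of the two sides; the two levels differ in how the energy is computed, not in the structures: the geometries are those of B3LYP-D3(BJ)/def2-SVP; all energies are electronic energies in the gas phase. The reaction energy of this step is 10.4 kcal/mol at M06-2X/def2-TZVP, 8.2 kcal/mol at ωB97M-V/def2-TZVP: the reaction energy shifts by -2.2 kcal/mol. For this class (326 counted steps), the median shift is -2.0 kcal/mol, with eight of ten between -2.5 kcal/mol and -1.1 kcal/mol; among those counted, this step lies inside that span. As to a further step of the class, the estimate of the reaction energy at ωB97M-V/def2-TZVP is the value at M06-2X/def2-TZVP less 2.0 kcal/mol, with a margin of 0.9 kcal/mol, as far as that span reaches from the median; what the margin covers is the shift's spread among the counted steps, not the error of either level. For this step the rule yields 10.4 kcal/mol less 2.0 kcal/mol, that is 8.4 kcal/mol, where ωB97M-V/def2-TZVP gives 8.2 kcal/mol, 0.2 kcal/mol away, inside the margin.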